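Look at the drawing, and begin with the groups on the reacting atoms: `COCc1ccc(/[N:6]=[CH:8]/[C:3](C)=[N+:4]=[N-:1])cc1>>COCc1ccc(-[n:6]2[cH:8][c:3](C)[n:4][n:1]2)cc1`. The step drawn here, read from left to right, is a ring closure of an alpha-diazoimine to a 1,2,3-triazole. What sits on N6? A benzene ring, and para to N6 that ring carries a methoxymethyl group. N6 is joined by a double bond to C8, which bears one hydrogen. C8 is tied by a single bond to C3. And what does C3 carry? A methyl group and the diazo unit: C3 is double-bonded to N4, and N4 is double-bonded to the terminal nitrogen N1. The formal charges sit on that unit, plus on N4 and minus on N1. N1 has no substituent. You can read N6, C8, C3, N4 and N1 as an open chain of five atoms, with N6 and N1 at its two ends and no bond between them.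

What stands on the right? Again one molecule, built from the same atoms, but now with a neutral five-membered ring of three adjacent nitrogens and two carbons. Which bond is new? N6-N1 forms, and it closes the ring. N6 now has three neighbours: the benzene ring, C8 and N1. Which bond is gone? None breaks. Write the triazole with alternating single and double bonds, and N6-C8 drops to a single bond. In that same drawing, C8-C3 rises to a double bond, and C3-N4 drops to a single bond. The product carries no formal charges.

All energies are electronic energies in the gas phase; one set of geometries, optimised at B3LYP-D3(BJ)/def2-SVP, serves both levels; reaction energies are differences between the minima at the two ends of the path. This step's reaction energy is -21.2 kcal/mol at B3LYP-D3(BJ)/def2-SVP and -26.3 kcal/mol at ωB97M-V/def2-TZVP; the shift is -5.1 kcal/mol. Within the class, over 38 counted steps, the same change of level shifts the reaction energy by -5.1 kcal/mol in the median, by -5.4 kcal/mol to -4.7 kcal/mol in eight of ten; among those counted, this step lies inside that span. With a further step of this class in hand, take 5.1 kcal/mol off the value at B3LYP-D3(BJ)/def2-SVP, and the result estimates its reaction energy at ωB97M-V/def2-TZVP, give or take 0.4 kcal/mol, as far as that span reaches from the median; the margin tells how well the one level can stand in for the other in this class, not how accurate either is. On this step -21.2 kcal/mol less 5.1 kcal/mol gives -26.3 kcal/mol, which is the value computed at ωB97M-V/def2-TZVP to the tenth.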